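`O=[C:2]1[CH2:3]/[C:1](=C\c2ccoc2)[O:4]1`

Two bonds have to break in this reaction, C3-C1 and C2-O4, and you can find both in the drawing: `O=[C:2]1[CH2:3]/[C:1](=C\c2ccoc2)[O:4]1>>O=[C:2]=[CH2:3].C(c1ccoc1)=[C:1]=[O:4]`. The step drawn here, read from left to right, is a [2+2] cycloreversion of a 4-alkylidene beta-lactone to two ketenes.

Take the reactant with its labels, `O=[C:2]1[CH2:3]/[C:1](=C\c2ccoc2)[O:4]1`. What is the ring? It has four atoms, C1, C3, C2 and O4. C2 is the carbonyl carbon: it carries an oxygen outside the ring and is joined to C3 and to O4. C3 is a methylene carbon with two hydrogens, placed between C2 and C1. O4 is the ring oxygen, and it links C2 to C1.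

What stands on C1? Outside the ring, C1 has a double bond to a carbon that bears one hydrogen and a furan ring. The furan is attached through a ring carbon one atom removed from the furan oxygen. Neither the furan nor the carbonyl oxygen on C2 is touched by the change.

Now look at where the cuts fall. C3-C1 and C2-O4 are opposite sides of the four-membered ring, and breaking them leaves two pairs of atoms, C3 with C2 and O4 with C1. Does any bond form between atoms that were apart? No. C3-C2 rises to a double bond, and O4-C1 rises to a double bond.

What do you have at the end? In `[CH2:3]=[C:2]=O`, C2 bears its oxygen and a double bond to C3, now a methylene end. In `[O:4]=[C:1]=Cc1ccoc1`, C1 bears O4 as a new carbonyl oxygen and keeps its double bond to the carbon with the furan.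

On geometries from B3LYP-D3(BJ)/def2-SVP throughout: electronic energies in the gas phase, with barriers from the reactant at its lowest located minimum. From M06-2X/def2-TZVP to ωB97M-V/def2-TZVP this step's barrier goes from 50.1 kcal/mol to 50.5 kcal/mol: by +0.4 kcal/mol. In its class, 55 steps computed alike, the same change comes to +0.5 kcal/mol in the median and to between +0.1 kcal/mol and +1.0 kcal/mol in eight of ten: this step lies inside that span. Between M06-2X/def2-TZVP and ωB97M-V/def2-TZVP the class's median move is small, +0.5 kcal/mol: on a next step of this class computed alike it is the allowance that counts: 0.5 kcal/mol around the barrier at M06-2X/def2-TZVP with the median added, as in eight of ten or more of these steps. For this step the sum is 50.6 kcal/mol and the barrier at ωB97M-V/def2-TZVP 50.5 kcal/mol: 0.1 kcal/mol apart, within the allowance; without the median added the miss is 0.4 kcal/mol; this step is one of the 55 steps counted.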